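`C[C:2](=[CH2:4])[C:8](F)=[CH2:1].COC(=O)[CH:3]=[O:5]>>COC(=O)[C@@H:3]1[CH2:1][C:8](F)=[C:2](C)[CH2:4][O:5]1`

`C[C:2](=[CH2:4])[C:8](F)=[CH2:1].C[CH:3]=[O:5]>>C[C:2]1=[C:8](F)[CH2:1][C@H:3](C)[O:5][CH2:4]1`

Taken from left to right as drawn, the one reaction is a hetero-Diels-Alder reaction of a diene with a heterodienophile and so is the other.

The same diene stands on the left-hand side of both reactions: C1 is double-bonded to C8, which carries the fluorine, C8 is single-bonded to C2, which carries a methyl group, and C2 is double-bonded to C4. Its partner on that side is in each case a carbonyl compound with the double bond C3-O5 and one hydrogen on C3. The right-hand side holds one molecule, a six-membered ring of O5, C3, C1, C8, C2 and C4. Two bonds are new on that side: C1-C3 forms between the methylene end C1 and the carbonyl carbon, and C4-O5 forms between the methylene end C4 and the carbonyl oxygen. C3-O5, C1-C8 and C2-C4 each drop to a single bond, and C8-C2 rises to a double bond. The one group that is changed stands on C3: a methoxycarbonyl group in the methoxycarbonyl member, a methyl group in the methyl member. On the left-hand side it is bonded directly to the carbonyl carbon C3, an atom whose bonds change; on the right-hand side it stands on the same atom, now a ring carbon joined to C1 and O5.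

The reaction energies compared come from the single level B3LYP-D3(BJ)/def2-SVP, for the gas phase; reaction energies are ranked with their signs, the more negative being the lower, and not ranked at 1.0 kcal/mol or less apart; both reaction energies are defined alike: the difference between the separate, relaxed molecules of the two sides, with the left-hand side subtracted; the four numbers rest on the structures optimised at B3LYP-D3(BJ)/def2-SVP, on which the harmonic frequencies are computed at the same level; the conditions behind a free energy are an ideal gas at 1 atm for each molecule, and 298.15 K; both reactions join two molecules into one; the entropy lost with the free motion of two molecules enters only the free energy, with a plus sign. In electronic energy, -33.2 kcal/mol is computed as the reaction energy of the methoxycarbonyl member, -27.7 kcal/mol as that of the methyl member: a difference of 5.5 kcal/mol, and the methoxycarbonyl member lies lower. The reaction energies in free energy are -14.6 kcal/mol (the methoxycarbonyl member) and -9.0 kcal/mol (the methyl member); the methoxycarbonyl member's reaction energy is the lower of the two, by 5.6 kcal/mol. The difference, the methyl member's reaction energy less the methoxycarbonyl member's, is what a formal exchange would cost or give: the methyl member's reaction forwards together with the methoxycarbonyl member's backwards. On going from electronic energy to free energy the reaction energy of the methoxycarbonyl member shifts by +18.6 kcal/mol, the one of the methyl member by +18.7 kcal/mol; with its sign, the difference is +5.5 kcal/mol before and +5.6 kcal/mol after the change, 0.1 kcal/mol apart. For this class the count runs over 479 pairs, which draw on 470 reactions: by size, reaction energies shift by 18.9 kcal/mol in the median and differences change by 0.3 kcal/mol; eight in ten differences change by no more than 0.7 kcal/mol; 337 pairs can be ranked in electronic energy, and in free energy the ranking is unchanged in 317, reversed in none and lost, as too close, in 20; that count includes this pair. For one more pair from the class, no correction is applied: the difference in electronic energy is taken over in free energy, and eight times out of ten that misses by 0.7 kcal/mol or less; the lower member stays the lower in 317 of 337 pairs that can be ranked; the 0.3 kcal/mol of a difference compares with 18.9 kcal/mol for a reaction energy on its own: at least double; whether the harmonic treatment is right in itself, these counts do not say. Held against that rule, this pair's difference changes by 0.1 kcal/mol, within the rule's 0.7 kcal/mol; the ranking is the same both times: the methoxycarbonyl member lies lower in electronic energy and in free energy.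

How often such an estimate holds was counted on some computed cases of the class; for further cases it may hold less often.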